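How high is the barrier of the step `[CH:2]#[N+:5][NH-:3].C1COC([C:6]#[N:8])O1>>C1COC([c:6]2[nH:3][n:5][cH:2][n:8]2)O1` at each of the levels of theory applied to it, and how far do the values differ from level to level?

In the left-hand molecule, C2 carries one hydrogen and is triply bonded to N5, which bears a formal positive charge. N5 is joined to N3, which carries one hydrogen and a formal negative charge. In the partner, C6 and N8 make up the cyano group, and C6 is attached to the ring carbon that stands between the two oxygen atoms of a five-membered ring. That ring is carried through unchanged. Two bonds form, C2-N8 and N3-C6, so the chain C2, N5, N3 closes with C6 and N8 into a new ring of five atoms, three of them nitrogen. The step drawn here, read from left to right, is a 1,3-dipolar cycloaddition of a nitrile imine to a nitrile.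

The saddle point and the minima on both sides were optimised at B3LYP-D3(BJ)/def2-SVP in gas phase, and at the saddle point the reacting atoms form a ring of five atoms. Every other level is a single point on those structures. What barrier does each level assign to this step, and how far does each stand from the level of the structures?

Energies are given in electronic energy at B3LYP-D3(BJ)/def2-SVP in the gas phase, unless something else is named, and a barrier is counted from the separated molecules. The level of the structures returns a barrier in electronic energy above the separated molecules at B3LYP-D3(BJ)/def2-SVP in the gas phase that comes to 4.2 kcal/mol. The first single-point level brings a barrier in electronic energy above the separated molecules at B3LYP/def2-SVP//B3LYP-D3(BJ)/def2-SVP in the gas phase that comes to 8.8 kcal/mol. A second functional enters with a barrier in electronic energy above the separated molecules at M06-2X/6-311+G(d,p)//B3LYP-D3(BJ)/def2-SVP in the gas phase that comes to 6.7 kcal/mol. That functional on another basis set gives a barrier in electronic energy above the separated molecules at M06-2X/def2-TZVP//B3LYP-D3(BJ)/def2-SVP in the gas phase that comes to 8.6 kcal/mol.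

What of the whole step, from the two reactants to the ring product? The level of the structures returns a reaction energy of -85.9 kcal/mol in electronic energy between the separate, relaxed molecules of the two sides at B3LYP-D3(BJ)/def2-SVP in the gas phase. The first single-point level brings a reaction energy of -81.8 kcal/mol in electronic energy between the separate, relaxed molecules of the two sides at B3LYP/def2-SVP//B3LYP-D3(BJ)/def2-SVP in the gas phase. The second functional enters with a reaction energy of -87.1 kcal/mol in electronic energy between the separate, relaxed molecules of the two sides at M06-2X/6-311+G(d,p)//B3LYP-D3(BJ)/def2-SVP in the gas phase. On its other basis set there is a reaction energy of -85.2 kcal/mol in electronic energy between the separate, relaxed molecules of the two sides at M06-2X/def2-TZVP//B3LYP-D3(BJ)/def2-SVP in the gas phase.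

Now the differences in the barrier, level by level, in the same order. Going from B3LYP-D3(BJ)/def2-SVP to B3LYP/def2-SVP//B3LYP-D3(BJ)/def2-SVP, in electronic energy in the gas phase, raises the barrier, counted from the separated molecules, by 4.6 kcal/mol. Next, going from B3LYP-D3(BJ)/def2-SVP to M06-2X/6-311+G(d,p)//B3LYP-D3(BJ)/def2-SVP, in electronic energy in the gas phase, raises the barrier, counted from the separated molecules, by 2.5 kcal/mol. Finally, going from B3LYP-D3(BJ)/def2-SVP to M06-2X/def2-TZVP//B3LYP-D3(BJ)/def2-SVP, in electronic energy in the gas phase, raises the barrier, counted from the separated molecules, by 4.4 kcal/mol.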